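Student: Which bonds change when this bromine-bearing ring opens, and what stands on the product side?

Tutor: Look at the step as drawn, `Br[C@H:2]1[CH:3]=[CH:8][S:7]1>>Br/[CH:2]=[CH:3]/[CH:8]=[S:7]`: the bromine sits on C2, a stereocentre, and S7, bonded to C2 in the ring, bears no substituent.

As drawn, from left to right, this step is a four-electron ring opening of a 2H-thiete.

The reactant is a four-membered ring of three carbons and one sulfur, with one carbon-carbon double bond. The product is an open chain that runs from the bromine through C2, C3 and C8 to S7. S7-C2 breaks, and with it the ring is gone. C3-C2, a single bond in the reactant, rises to a double bond. C8-C3, the double bond of the ring, drops to a single bond. S7-C8 rises to a double bond at the end of the chain. The product has no stereocentre, and the bromine and C8 are drawn trans across C3-C2.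

Energies, geometries and harmonic frequencies alike come from B3LYP-D3(BJ)/def2-SVP, gas phase; throughout this class one molecule becomes another; a reaction energy here is the product side's energy less the reactant side's, taken between the reactant and the product, each at its lowest located minimum; each species counts as an ideal gas at 1 atm, 298.15 K. A correction of -0.7 kcal/mol leads from this step's reaction energy of -11.1 kcal/mol in electronic energy to -11.8 kcal/mol in free energy. The number of molecules stays the same, so translation and nearly all rotation carry over: the entropy term alone comes to -1.0 kcal/mol; beside the entropy term stands +0.3 kcal/mol of zero-point energy and thermal enthalpy. Over 14,077 computed steps of every class in which one molecule becomes another (up to 26 non-hydrogen atoms), the median of the corrections is 0.0 kcal/mol and four in five fall between -1.7 kcal/mol and +2.8 kcal/mol; a step of an unknown class can go by its electronic reaction energy alone, give or take 2.8 kcal/mol. Counting this class alone, 52 steps give a median correction of -0.9 kcal/mol, four in five between -1.5 kcal/mol and -0.2 kcal/mol; the step told here stands inside that range. The class's rule gives a further step's reaction energy in free energy as its electronic reaction energy less 0.9 kcal/mol, give or take 0.7 kcal/mol, that range's farthest reach from its median; it is the correction's spread that the margin measures: how accurate the reaction energy is at this level is another matter. On this step the coarser rule adds nothing: -11.1 kcal/mol against -11.8 kcal/mol computed, 0.7 kcal/mol apart, inside the coarser rule's margin of 2.8 kcal/mol. Worked with the class's median, -11.1 kcal/mol less 0.9 kcal/mol comes to -12.0 kcal/mol, 0.2 kcal/mol from the computed -11.8 kcal/mol, inside the class's margin of 0.7 kcal/mol; here the class's rule comes nearer.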